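`C[C:6](=[O:9])[N:1](C)[SiH2:8]c1ccc(Cl)cc1`

Si8-O9 forms and Si8-N1 breaks, and that pair of bonds is the job in `C[C:6](=[O:9])[N:1](C)[SiH2:8]c1ccc(Cl)cc1>>C/[C:6]([O:9][SiH2:8]c1ccc(Cl)cc1)=[N:1]\C`. Before any energy, it pays to read the two drawings carefully. On the left, N1 carries a methyl group, C6 and the silicon, while C6 carries a methyl group and a double bond to O9. On the right, the silicon sits on O9 and N1 keeps its methyl group. N1-C6 rises to a double bond, and C6-O9 drops to a single bond. The silicon keeps its two hydrogens and its chlorophenyl ring on both sides of the arrow. N1 and O9 both hang on C6, so the silicon group has to get from one neighbour of C6 to the other. The step drawn here, read from left to right, is a 1,3-shift of a silyl group from nitrogen to oxygen.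

Anyone planning around this step has three plain questions. How high is the barrier? What reaction energy comes with it? How far do those numbers differ from level to level?

The saddle point and the minima on both sides were optimised at B3LYP-D3(BJ)/def2-SVP, and each other level below is a single point on those structures. For the bookkeeping, energies are given in electronic energy at B3LYP-D3(BJ)/def2-SVP in the gas phase and a barrier is counted from the reactant at its lowest located minimum, unless something else is named. For the step as drawn, the calculation gives a barrier that comes to 14.3 kcal/mol above the reactant at its lowest located minimum, in electronic energy at B3LYP-D3(BJ)/def2-SVP in the gas phase. The two ends of the step are separated by a reaction energy that comes to 5.6 kcal/mol between the reactant and the product, each at its lowest located minimum, in electronic energy at B3LYP-D3(BJ)/def2-SVP in the gas phase. These two figures are the reference for each shift that comes next.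

Take B3LYP/6-31G(d) next, whose name opens the same way. Here the step has a barrier that comes to 12.9 kcal/mol above the reactant at its lowest located minimum, in electronic energy at B3LYP/6-31G(d)//B3LYP-D3(BJ)/def2-SVP in the gas phase. Its two ends show a reaction energy that comes to 3.4 kcal/mol between the reactant and the product, each at its lowest located minimum, in electronic energy at B3LYP/6-31G(d)//B3LYP-D3(BJ)/def2-SVP in the gas phase. Going from B3LYP-D3(BJ)/def2-SVP to B3LYP/6-31G(d)//B3LYP-D3(BJ)/def2-SVP, in electronic energy in the gas phase, lowers the barrier, counted from the reactant at its lowest located minimum, by 1.4 kcal/mol.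

Now a new name, PBE0-D3(BJ)/def2-TZVP. The step is assigned a barrier that comes to 11.5 kcal/mol above the reactant at its lowest located minimum, in electronic energy at PBE0-D3(BJ)/def2-TZVP//B3LYP-D3(BJ)/def2-SVP in the gas phase. For reactant and product, this level has a reaction energy that comes to 4.7 kcal/mol between the reactant and the product, each at its lowest located minimum, in electronic energy at PBE0-D3(BJ)/def2-TZVP//B3LYP-D3(BJ)/def2-SVP in the gas phase. Going from B3LYP-D3(BJ)/def2-SVP to PBE0-D3(BJ)/def2-TZVP//B3LYP-D3(BJ)/def2-SVP, in electronic energy in the gas phase, lowers the barrier, counted from the reactant at its lowest located minimum, by 2.8 kcal/mol.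

The third single point is M06-2X/6-311+G(d,p). On the same structures, the step shows a barrier that comes to 15.5 kcal/mol above the reactant at its lowest located minimum, in electronic energy at M06-2X/6-311+G(d,p)//B3LYP-D3(BJ)/def2-SVP in the gas phase. Between its ends stands a reaction energy that comes to 5.3 kcal/mol between the reactant and the product, each at its lowest located minimum, in electronic energy at M06-2X/6-311+G(d,p)//B3LYP-D3(BJ)/def2-SVP in the gas phase. Going from B3LYP-D3(BJ)/def2-SVP to M06-2X/6-311+G(d,p)//B3LYP-D3(BJ)/def2-SVP, in electronic energy in the gas phase, raises the barrier, counted from the reactant at its lowest located minimum, by 1.2 kcal/mol.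

That leaves ωB97M-V/def2-TZVP. The step here has a barrier that comes to 11.9 kcal/mol above the reactant at its lowest located minimum, in electronic energy at ωB97M-V/def2-TZVP//B3LYP-D3(BJ)/def2-SVP in the gas phase. Its two ends are set apart by a reaction energy that comes to 3.9 kcal/mol between the reactant and the product, each at its lowest located minimum, in electronic energy at ωB97M-V/def2-TZVP//B3LYP-D3(BJ)/def2-SVP in the gas phase. Going from B3LYP-D3(BJ)/def2-SVP to ωB97M-V/def2-TZVP//B3LYP-D3(BJ)/def2-SVP, in electronic energy in the gas phase, lowers the barrier, counted from the reactant at its lowest located minimum, by 2.4 kcal/mol.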